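The forecaster had the structures, the bonds that change, the level and the medium, and it had no number of the calculation. The step as drawn is `C[S:6]Cc1ccco1.C[CH:1](C)[Cl:5]>>C[S@+:6](Cc1ccco1)[CH:1](C)C.[Cl-:5]`. As drawn, from left to right, this step is a bimolecular alkylation of a sulfide by an alkyl halide to a sulfonium salt. Partner A is `C[S:6]Cc1ccco1`, which bears S6, and partner B is `C[CH:1](C)[Cl:5]`, which bears C1 and Cl5. In partner A, S6 carries a methyl group and a methylene group that leads to a furan ring. In partner B, C1 carries two methyl groups, a hydrogen and Cl5. Both partners are drawn neutral, and the products are a sulfonium cation with S6 bonded to three carbons and a chloride anion. S6-C1 forms and C1-Cl5 breaks in this step.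

The forecaster pictured S6 attacking C1 from the side opposite to Cl5. It reasoned that the two methyl groups on C1 would make the approach of sulfur costly. The forecaster judged chloride to be a mediocre leaving group. It reasoned that a neutral sulfur nucleophile would bring no strong electrostatic driving force. The furan-bearing group was thought to temper the nucleophilicity of S6 slightly. The forecaster concluded that these features would push up the barrier above the complex of the two partners. The forecaster reasoned that a step that separates charge and is roughly thermoneutral to uphill should have a late transition state. It expected C1-Cl5 to be stretched well beyond its equilibrium value. It expected S6-C1 to be only somewhat longer than the final sulfonium bond. It concluded that C1-Cl5 would be more broken than S6-C1 would be formed.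

The calculation now takes over, starting from the geometry. The line of attack comes first, with an angle S6-C1-Cl5 of 152° at the transition state. How far has Cl5 moved away from C1? The calculation gives C1-Cl5 at 1.86 Å at the reactant end of the path and C1-Cl5 at 2.57 Å at the transition state. For this bond, the forecast of 2.50 Å for C1-Cl5 was 0.07 Å too short, which counts as a hit. How close has S6 come to C1? Two lengths frame the question: S6-C1 at 1.86 Å at the product end of the path and S6-C1 at 2.67 Å at the transition state. The forecast of 2.40 Å for S6-C1 was 0.27 Å too short.

Bond orders are Wiberg bond orders in the IAO basis and charges are IAO charges, at B3LYP-D3(BJ)/ma-def2-SVP (with p functions on hydrogen). How much of each bond is present at the saddle point? The optimised structure has an S6-C1 bond order of 0.29 at the transition state and a C1-Cl5 bond order of 0.32. S6-C1 has covered 31% of the way to its product bond order, and C1-Cl5 has covered 66% of the way to its product bond order. On average the two forming and breaking bonds stand at 48% of their change in bond order. As to the position of the transition state on the path, the blind forecast that the transition state would be late does not hold: this is a central transition state. Along the path the bonds change in one stage. Of the two changing bonds, along the path C1-Cl5 changes before S6-C1.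

Where does the charge stand? The chlorine atom shows -0.22 e on Cl5 at the reactant end of the path and -0.75 e on Cl5 at the transition state. The sulfur atom shows 0.04 e on S6 at the reactant end of the path and 0.19 e on S6 at the transition state. The reacting carbon shows -0.02 e on C1 at the reactant end of the path and 0.12 e on C1 at the transition state. Partner A has given up 0.24 e of charge at the transition state, and partner B has taken up 0.24 e of charge at the transition state.

The energies come at the end. The level is ωB97M-V/def2-TZVP//B3LYP-D3(BJ)/ma-def2-SVP (with p functions on hydrogen) in a conductor-like polarizable continuum model of acetonitrile and the energies are given in electronic energy, unless something else is named; a barrier is counted from the complex of the two partners; the geometries were optimised in that medium too. Which frontier pair has the smaller gap? Partner A has the HOMO of partner A at -6.3 eV at B3LYP-D3(BJ)/ma-def2-SVP (with p functions on hydrogen). Partner B has the LUMO of partner B at 0.1 eV at B3LYP-D3(BJ)/ma-def2-SVP (with p functions on hydrogen). Of the two pairings, the gap from the HOMO of partner B to the LUMO of partner A at B3LYP-D3(BJ)/ma-def2-SVP (with p functions on hydrogen), 7.8 eV, is larger than the gap from the HOMO of partner A to the LUMO of partner B at B3LYP-D3(BJ)/ma-def2-SVP (with p functions on hydrogen), 6.3 eV. What does the climb cost each partner? The 0.2 kcal/mol of electronic energy to distort partner A, the 23.8 kcal/mol of electronic energy to distort partner B and the electronic interaction energy of -10.9 kcal/mol between them add up to the barrier of 13.1 kcal/mol in electronic energy above the separated molecules at B3LYP-D3(BJ)/ma-def2-SVP (with p functions on hydrogen) in a conductor-like polarizable continuum model of acetonitrile. The calculation arrives at a 27.7 kcal/mol barrier in electronic energy above the complex of the two partners at ωB97M-V/def2-TZVP//B3LYP-D3(BJ)/ma-def2-SVP (with p functions on hydrogen) in a conductor-like polarizable continuum model of acetonitrile. The blind forecast of 30.0 kcal/mol for the barrier in electronic energy above the complex of the two partners at ωB97M-V/def2-TZVP//B3LYP-D3(BJ)/ma-def2-SVP (with p functions on hydrogen) in a conductor-like polarizable continuum model of acetonitrile was 2.3 kcal/mol too high.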